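Question: for the insertion of the alkene `C=CC` into a ring bond of `O=C1CNC1` to give `CC1CNCC(=O)C1`, how high is the barrier, how long are the changing bonds at the saddle point, and where does the transition state lie?

The forecaster could see the drawn structures, the bonds that change and what was asked. It could see no number of the calculation. The labelled reaction is `C[CH:4]=[CH2:5].O=[C:9]1CN[CH2:2]1>>C[CH:4]1[CH2:5][C:9](=O)CN[CH2:2]1`. Read off the drawing, C2-C9 is a bond of the four-membered ring, and it breaks. C4-C2 forms and C5-C9 forms, and the product has a six-membered ring. C9 is the carbonyl carbon, C5 is the methylene end of the alkene, and C4 bears the methyl group.

On the barrier, the forecaster reasoned that a pi bond inserting into a sigma bond is orbitally disfavoured in the ground state. It reasoned that the ring bond would have to be stretched and the alkene twisted before new bonding could develop, so a very high barrier was expected. On the lengths, the forecaster thought that C9 would be the electrophilic site and C5 the nucleophilic end of the alkene. The bond between them was expected to be partially formed at the transition state. The forecaster argued that the ring bond should be substantially cleaved but not gone at that point. On the position, the forecaster judged that the product should be considerably more stable than the reactants, which would pull the transition state toward the reactant side. It reasoned that the extensive reorganisation of bonds would pull the other way, so the transition state was expected to be central.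

The saddle point and the energies are the RGD1 data set's: electronic energies at B3LYP-D3/TZVP in the gas phase, each side as the set optimised it, each molecule on its own. The set assigned the saddle point to this reaction with a trained classifier and reports no path followed from it at a DFT level. Bond orders (Wiberg, IAO basis) and IAO charges are ours, at B3LYP-D3(BJ)/def2-SVP on the set's geometries.

Geometry comes before energy in the answer. For the new bond at the carbonyl carbon, the optimised saddle point has a C5-C9 distance of 1.74 Å at the transition state. The forecast of 2.10 Å for C5-C9 was 0.36 Å too long. The ring bond that breaks appears with a C2-C9 distance of 1.91 Å. For this second length, the forecast of 2.25 Å for C2-C9 was 0.34 Å too long. The other new bond shows a C4-C2 distance of 2.41 Å, with a bond order of 0.19 for C4-C2.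

Now the energies. The climb comes out as a barrier of 50.4 kcal/mol above the separate reactants. As to its height: the blind forecast of 55.0 kcal/mol for the barrier was 4.6 kcal/mol too high. The two sides differ by a reaction energy that comes to -44.8 kcal/mol. The way back has a reverse barrier of 95.2 kcal/mol above the product.

What remains is the position of the transition state, which is read from the shares of change in bond order. Bond by bond, C5-C9 has made 63% of its change in bond order at the transition state, and C2-C9 has made 43% of its change in bond order. C4-C2 has made 20% of its change in bond order. The three forming and breaking bonds have made 42% of their change in bond order on average. On the position itself, the blind forecast that the transition state would be central holds: this is a central transition state.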